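The forecaster could see the structures, the list of bonds that change, the level and the medium, and it could see no number of the calculation. The reaction as drawn is `[H]/[N:6]=[C:2](/C)C(O)C[CH:1]([NH2:8])[CH3:4]>>[H]/[N:8]=[CH:1]/CC(O)[C:2](C)([NH2:6])[CH3:4]`. On the left, C1 carries a methyl group (C4), an amino group (N8) and one hydrogen, and C2 is an imine carbon doubly bonded to N6 and carrying a methyl group of its own. A methylene carbon and a carbon bearing the hydroxyl group link C1 to C2. Comparing the two sides, C1-C4 breaks and C4-C2 forms, which carries the methyl group across from C1 to C2. In the same step N8-H8 breaks and N6-H8 forms, which carries H8 from one nitrogen to the other. C2-N6 drops to a single bond and C1-N8 rises to a double bond. C1 ends as an imine carbon with one hydrogen, and C2 ends as a carbon with two methyl groups, an amino group and the chain. The reacting atoms C1, C4, C2, N6, H8 and N8 form a ring of six atoms at the transition state.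

The forecaster reasoned that moving a methyl group between two carbons would be intrinsically costly. It pictured the migrating carbon held between two partners with its hydrogens flattening toward a trigonal arrangement. It judged that the hydroxyl group would offer that carbon no real stabilization. It reasoned that the proton transfer between the nitrogens would be easy on its own, but that it would be coupled to the slow carbon shift. The forecaster concluded that the methyl movement would dominate the barrier. It judged the exchange of bonding partners to be close to thermoneutral and symmetric. The forecaster inferred that the transition state should therefore sit near the middle of the path. It expected C4 to stand about equally far from C1 and C2. It expected H8 to be shared between the two nitrogens.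

Unless something else is named, an energy here is an electronic energy at M06-2X/def2-TZVP on geometries from B3LYP-D3(BJ)/def2-SVP in the gas phase, and a barrier is counted from the minimum at the reactant end of the path. The calculation gives a barrier of 86.8 kcal/mol in electronic energy above the minimum at the reactant end of the path at M06-2X/def2-TZVP//B3LYP-D3(BJ)/def2-SVP in the gas phase. The blind forecast of 66.0 kcal/mol for the barrier in electronic energy above the minimum at the reactant end of the path at M06-2X/def2-TZVP//B3LYP-D3(BJ)/def2-SVP in the gas phase was 20.8 kcal/mol too low. Along the way from reactant to product, the path runs in one stage.

The methyl carbon starts on C1, with C1-C4 measuring 1.54 Å at the reactant end of the path. The optimised transition state has C1-C4 measuring 2.33 Å at the transition state. The forecast of 2.20 Å for C1-C4 was 0.13 Å too short, which counts as a hit. The receiving carbon shows C4-C2 measuring 2.10 Å, set against C4-C2 measuring 1.54 Å at the product end of the path. The hydrogen begins on N8, with N8-H8 measuring 1.02 Å at the reactant end of the path, and the transition state has N8-H8 measuring 1.15 Å at the transition state. On the accepting nitrogen, the optimised structure has N6-H8 measuring 1.48 Å. The forecast of 1.30 Å for N6-H8 was 0.18 Å too short.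

The bond orders are of Wiberg's kind, in the IAO basis and the charges are IAO charges, at B3LYP-D3(BJ)/def2-SVP. For the nitrogen that gives up H8, the calculation has N8 with a charge of -0.55 e at the reactant end of the path and N8 with a charge of -0.40 e at the transition state. For the nitrogen that takes up H8, the same two points of the path carry N6 with a charge of -0.44 e at the reactant end of the path and N6 with a charge of -0.60 e at the transition state. The migrating carbon stands at C4 with a charge of -0.40 e at the reactant end of the path and C4 with a charge of -0.52 e at the transition state.

How far has each bond come at the transition state? Among the bonds that form, the bond order of N6-H8 at the transition state, 0.27, is smaller than that of C4-C2, 0.50. Among the bonds that break, the bond order of C1-C4 at the transition state, 0.31, is smaller than that of N8-H8, 0.62. The two carbon-nitrogen bonds carry a bond order of 1.50 for C1-N8 at the transition state and a bond order of 1.38 for C2-N6. For the two forming bonds, C4-C2 has made 50% of its change in bond order, and N6-H8 has made 30% of its change in bond order. For the two breaking bonds, C1-C4 has made 69% of its change in bond order, and N8-H8 has made 33% of its change in bond order. Set side by side, C1-C4 is further along than N8-H8 at the transition state, and at the transition state, N8-H8 is less advanced than C4-C2. On average the four forming and breaking bonds stand at 45% of their change in bond order at the transition state. The blind forecast that the transition state would be central holds: the transition state is central.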